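The forecaster could see the two molecules, the bonds that change, the level, the medium and the question asked, and it saw none of the calculation's numbers. The step as drawn is `CC[S:9]CC(C)=O.C[C:2](=[O:1])[O:3][OH:4]>>CC[S@:9](CC(C)=O)=[O:4].C[C:2]([OH:1])=[O:3]`. As drawn, from left to right, this step is an oxidation of a sulfide or thiophene at sulfur by a peracid. The barrier is computed for the neutral sulfide and the neutral peracid in the gas phase, so it gives no rate, and this step alone does not show how a sulfide compares with its sulfoxide. Partner A is `CC[S:9]CC(C)=O`, which bears S9, and partner B is `C[C:2](=[O:1])[O:3][OH:4]`, which bears O1, C2, O3, O4 and H4.

Read the drawing from left to right. In partner A, S9 sits between an ethyl group and a methylene, and that methylene carries a ketone carbonyl. Partner B is a short chain: a methyl group on C2, C2 doubly bonded to O1 and singly bonded to O3, O3 bonded to O4, and O4 bonded to H4. The two bonds that form are S9-O4 and H4-O1, and the two that break are O4-H4 and O4-O3. In the acid on the product side, O3-C2 rises to a double bond and C2-O1 drops to a single bond.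

From the structures the forecaster reasoned that the ketone pulls electron density away from sulfur through the methylene. That should make S9 a somewhat weaker nucleophile than the sulfur of a simple dialkyl sulfide. The barrier should then sit a little above the plainest case. The forecaster judged O4 to be an ordinary electrophile, with no activating group on the acyl carbon. On the geometry, the forecaster reasoned that a large sulfur atom would keep the forming S9-O4 bond long at the saddle point. The proton H4 should still sit mostly on O4 there, and H4-O1 should still be long. The forecaster expected O4-O3 to be only moderately stretched. The forecaster concluded that the transition state would be early, since S9-O4 would be far from its final length and H4 would have moved very little.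

Now to the calculation, and to the top of the climb. Take the new link between sulfur and oxygen: the optimised structure has S9-O4 measuring 2.15 Å at the transition state. The forecast of 2.00 Å for S9-O4 proved 0.15 Å too short, which counts as a hit. The finished sulfur-oxygen bond comes in with S9-O4 measuring 1.53 Å at the product end of the path. Next is the place where the proton lands on the old carbonyl oxygen, and here the calculation finds H4-O1 measuring 1.67 Å at the transition state. The forecast of 1.50 Å for H4-O1 proved 0.17 Å too short. At the other end of the transfer stands H4-O1 measuring 1.01 Å at the product end of the path. The two bonds that break begin as O4-O3 measuring 1.43 Å at the reactant end of the path and O4-H4 measuring 0.99 Å. Then come O4-O3 measuring 1.83 Å at the transition state and O4-H4 measuring 1.01 Å.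

Lengths of different bonds are hard to compare by eye, so the bond orders come next. Charges are IAO charges and bond orders are Wiberg bond orders in the IAO basis, at B3LYP-D3(BJ)/def2-SVP. The two new bonds show an S9-O4 bond order of 0.44 at the transition state and an H4-O1 bond order of 0.14. The two old ones show an O4-O3 bond order of 0.50 and an O4-H4 bond order of 0.72. Inside the acid part the computed structure has an O3-C2 bond order of 1.29 and a C2-O1 bond order of 1.61.

How far has each bond travelled by then? O4-O3 has covered 49% of the way to its product bond order, and S9-O4 has covered 37% of the way to its product bond order. H4-O1 has covered 19% of the way to its product bond order, and O4-H4 has covered 9% of the way to its product bond order. On average the four forming and breaking bonds stand at 28% of their change in bond order. The same structure comes with a synchronicity of 0.66 at the transition state. The blind forecast that the transition state would be early holds: the saddle point is early. The path runs in one stage. Along the path O4-H4 lags behind S9-O4, and along the path H4-O1 lags behind O4-O3. Along the path H4-O1 and O4-H4 change together.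

Where does the charge go on the way up? Sulfur opens with 0.13 e on S9 at the reactant end of the path and arrives at 0.43 e on S9 at the transition state. On the peroxide side, O3 opens with -0.20 e on O3 at the reactant end of the path and arrives at -0.36 e on O3 at the transition state. Partner A has given up 0.44 e of charge at the transition state, and partner B has taken up 0.44 e of charge at the transition state. Next come the frontier orbitals of the two molecules. The gap from the HOMO of partner A to the LUMO of partner B at B3LYP-D3(BJ)/def2-SVP, 5.6 eV, is smaller than the gap from the HOMO of partner B to the LUMO of partner A at B3LYP-D3(BJ)/def2-SVP, 7.2 eV.

That leaves the energy. Unless something else is named, an energy here is an electronic energy at ωB97M-V/def2-TZVP on geometries from B3LYP-D3(BJ)/def2-SVP in the gas phase and a barrier is counted from the complex of the two partners. For the whole step the calculation gives a -52.1 kcal/mol reaction energy at ωB97M-V/def2-TZVP//B3LYP-D3(BJ)/def2-SVP in the gas phase, in electronic energy, between the minima at the two ends of the path. What does it cost to bend the two molecules into the shape they have at the top, and what comes back from their contact? The 6.6 kcal/mol of electronic energy to distort partner A, the 25.7 kcal/mol of electronic energy to distort partner B and the electronic interaction energy of -25.7 kcal/mol between them add up to the barrier of 6.6 kcal/mol in electronic energy above the separated molecules at B3LYP-D3(BJ)/def2-SVP in the gas phase. The figure that a chemist reading this step will look for is a barrier of 20.8 kcal/mol at ωB97M-V/def2-TZVP//B3LYP-D3(BJ)/def2-SVP in the gas phase, in electronic energy, above the complex of the two partners. The blind forecast of 15.0 kcal/mol for the barrier in electronic energy above the complex of the two partners at ωB97M-V/def2-TZVP//B3LYP-D3(BJ)/def2-SVP in the gas phase proved 5.8 kcal/mol too low.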